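Structures, then. I start on the left with `C1CC[CH:9]=[N+:2]([O-:8])C1`. C9 carries one hydrogen and a methylene of the ring, and it is double-bonded to N2. N2 carries a positive formal charge, another ring methylene, and O8, which carries a negative formal charge. The ring holds six atoms. Next comes the partner, `C/[CH:7]=[CH:5]\OC(F)(F)F`. C7 carries a methyl group. C5 carries an oxygen, and that oxygen carries a trifluoromethyl group. C7 and C5 are joined by a double bond, and each has one hydrogen. Neither carbon of that double bond sits in a ring. On the right stands `C[C@@H:7]1[C@H:9]2CCCC[N:2]2[O:8][C@@H:5]1OC(F)(F)F`.

The step drawn here, read from left to right, is a 1,3-dipolar cycloaddition of a nitrone to an alkene.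

Now I read off what changes. The atoms to watch are C9, N2 and O8 on one molecule, C7 and C5 on the other. C9-C7 forms. O8-C5 forms. Those are the two new bonds. C9-N2 drops to a single bond. C7-C5 drops to a single bond. In the drawn product, O8, N2, C9, C7 and C5 make a new ring of five atoms, fused to the old ring through N2 and C9. The methyl group stays on C7. The oxygen with its trifluoromethyl group stays on C5. The transition state is exo, with the methyl group as the reference.

I fix what my numbers mean. What follows is electronic energy at B3LYP-D3(BJ)/def2-SVP in the gas phase, with each barrier counted from the complex of the two partners, wherever nothing else is named. Bond orders are Wiberg bond orders in the IAO basis.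

I go along the path from the reactant end. Along the path the bonds change in one stage. Where does the transition state lie? The transition state lies at 44% of the stretch of the path in which the bonds change. At that point I look at the two new contacts, C9-C7 and O8-C5. 44% into the stretch of the path in which the bonds change, the electronic energy at B3LYP-D3(BJ)/def2-SVP in the gas phase stands at 21.1 kcal/mol above the complex of the two partners; C9-C7 is 2.16 Å long (bond order 0.39), O8-C5 is 2.12 Å long (0.32). How far have the two forming bonds come there? The two forming bonds have made 35% of their change in bond order at the transition state, on average: by that measure (under 40% early, over 60% late) it is early; where it lies on the way, in per cent of the stretch, is another measure. How high does the path go? The climb comes out as a barrier of 21.1 kcal/mol at B3LYP-D3(BJ)/def2-SVP in the gas phase, in electronic energy, above the complex of the two partners. Beside it stands a barrier of 23.0 kcal/mol at ωB97M-V/def2-TZVP//B3LYP-D3(BJ)/def2-SVP in the gas phase, in electronic energy, above the complex of the two partners.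

I move on along the path and stay with C9-C7 and O8-C5. 74% into the stretch of the path in which the bonds change, the electronic energy at B3LYP-D3(BJ)/def2-SVP in the gas phase stands at 7.2 kcal/mol above the complex of the two partners; C9-C7 is 1.77 Å long (bond order 0.82), O8-C5 is 1.81 Å long (0.68). The point at 74% of that stretch is not the path's end: its energy stands 28.6 kcal/mol above the minimum at the product end of the path. The step shows a reaction energy of -21.4 kcal/mol at B3LYP-D3(BJ)/def2-SVP in the gas phase, in electronic energy, between the minima at the two ends of the path.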